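`[CH:1]#[N+:5][O-:2].C/[CH:3]=[N:8]/c1ccccc1`

Which groups sit on the reacting atoms? C1 carries one hydrogen, C3 a methyl group and a hydrogen, and N8 a phenyl group, as the reaction shows: `[CH:1]#[N+:5][O-:2].C/[CH:3]=[N:8]/c1ccccc1>>C[C@@H:3]1[O:2][N:5]=[CH:1][N:8]1c1ccccc1`.

As drawn, from left to right, this step is a 1,3-dipolar cycloaddition of a nitrile oxide to an imine.

What is each molecule? The nitrile oxide is `[CH:1]#[N+:5][O-:2]`: a triple bond joins C1 to N5, and O2 is bonded to N5, with a formal positive charge on N5 and a formal negative charge on O2. The imine is `C/[CH:3]=[N:8]/c1ccccc1`, with a double bond between C3 and N8.

Which bonds change? Two bonds form: C1-N8 joins the carbon of the nitrile oxide to the imine nitrogen, and O2-C3 joins its oxygen to the imine carbon. N8-C3 drops to a single bond, and C1-N5 is a double bond in the product.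

What does the product hold? The product `C[C@@H:3]1[O:2][N:5]=[CH:1][N:8]1c1ccccc1` has a ring of five atoms. The formal charges on N5 and O2 are gone there. C3 now bears four different groups, methyl, hydrogen, O2 and N8, and the drawing gives it one configuration.

As its zero a barrier has the separated molecules; one level serves throughout, B3LYP-D3(BJ)/def2-SVP, and the energies are electronic; no structure was relaxed in a solvent model: each such model acts on the gas-phase geometries as they are. In the gas phase this step's barrier is 8.0 kcal/mol; in a conductor-like polarizable continuum model of acetonitrile it is 10.4 kcal/mol, a shift of +2.4 kcal/mol with the change of medium. In the class as counted, 73 steps, eight of ten shifts lie from +0.6 kcal/mol to +3.2 kcal/mol, around a median of +2.2 kcal/mol; this step is one of the counted; it lies within that span. Should a further step of the class come up, the class's rule gives that step's barrier in the conductor-like model of acetonitrile as the one in the gas phase plus 2.2 kcal/mol; the margin that goes with the estimate is 1.6 kcal/mol (so far does the span reach from its median); that margin is on the change of medium alone; at 1.6 kcal/mol the margin is over half of the median's 2.2 kcal/mol: the rule says which way the barrier shifts rather than how far. Worked through for this step, 8.0 kcal/mol plus 2.2 kcal/mol equals 10.2 kcal/mol, and the calculation in the conductor-like model of acetonitrile has 10.4 kcal/mol; the two lie 0.2 kcal/mol apart, inside the margin; had nothing been added, 2.4 kcal/mol would lie between the two.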